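Start with what sits on or next to the reacting atoms, in the reaction as drawn: `Cl[C:7]#[N+:6][O-:1].CN(C)C(=O)[C:5]#[N:9]>>CN(C)C(=O)[c:5]1[o:1][n:6][c:7](Cl)[n:9]1`. The step drawn here, read from left to right, is a 1,3-dipolar cycloaddition of a nitrile oxide to a nitrile.

Take the nitrile oxide, `[O-:1][N+:6]#[C:7]Cl`. What does C7 carry? A chlorine atom, and its other neighbour is N6, joined to it by a triple bond. N6 carries O1. As drawn, N6 bears a formal positive charge and O1 a formal negative charge. You have three atoms in a row, C7, N6 and O1, and the two ends of that row, C7 and O1, are the atoms that take up new partners.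

Now the nitrile, `CN(C)C(=O)[C:5]#[N:9]`. Its triple bond runs between C5 and N9. N9 is a terminal atom with nothing else on it. And C5? It carries a carbonyl carbon, and that carbon carries a nitrogen with two methyl groups: a dimethylamide group stands right next to the reacting carbon.

Which atom goes to which partner? The carbon end of the nitrile oxide goes to the nitrogen of the nitrile, and its oxygen end goes to the carbon of the nitrile. C7-N9 forms, and O1-C5 forms. C7-N6 drops to a double bond, and N9-C5 drops to a double bond. At the saddle point the reacting atoms form a ring of five atoms.

What do you have at the end? The product, `CN(C)C(=O)[c:5]1[n:9][c:7](Cl)[n:6][o:1]1`, has a new ring of O1, N6, C7, N9 and C5, with the chlorine on C7, the dimethylamide group on C5, and the formal charges gone.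

Both barriers are electronic energies in the gas phase, counted from the separated molecules, on geometries from B3LYP-D3(BJ)/def2-SVP. From B3LYP-D3(BJ)/def2-SVP to ωB97M-V/def2-TZVP this step's barrier goes from 5.1 kcal/mol to 8.9 kcal/mol: by +3.8 kcal/mol. Among the 56 steps of its class computed alike the median move is +3.8 kcal/mol; between +3.1 kcal/mol and +4.5 kcal/mol lie eight of ten: this step lies inside that span. A next step of this class computed alike: its barrier at B3LYP-D3(BJ)/def2-SVP plus the class's median, give or take 0.7 kcal/mol, is what to expect at ωB97M-V/def2-TZVP: it held in eight of ten or more of these steps. For this step the sum is 8.9 kcal/mol and the barrier at ωB97M-V/def2-TZVP 8.9 kcal/mol: 0.0 kcal/mol apart, within the allowance; taken as it is, the barrier at B3LYP-D3(BJ)/def2-SVP misses that at ωB97M-V/def2-TZVP by 3.8 kcal/mol; this step is one of the 56 steps counted.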